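The bonds that have to be made and broken are read by their atom labels from `C[C:7]#[N+:6][S-:8].C[C:9]1=[CH:2]CCC1=O>>C[C:7]1=[N:6][S:8][C@@:9]2(C)C(=O)CC[C@@H:2]12`. As drawn, from left to right, this step is a 1,3-dipolar cycloaddition of a nitrile sulfide to an alkene. The nitrile sulfide `C[C:7]#[N+:6][S-:8]` is a chain of C7, N6 and S8, with a triple bond C7-N6, a formal positive charge on N6 and a formal negative charge on S8; C7 bears a methyl group. The alkene `C[C:9]1=[CH:2]CCC1=O` is a five-membered cyclic ketone whose ring double bond joins C9 and C2. C9 bears a methyl group and is bonded to the carbonyl carbon, while C2 carries one hydrogen and is bonded to a ring methylene. Two bonds form: C7-C2 joins the nitrile carbon to the hydrogen-bearing alkene carbon, and S8-C9 joins the sulfur to the methyl-bearing alkene carbon. C2-C9 drops to a single bond. In the product `C[C:7]1=[N:6][S:8][C@@:9]2(C)C(=O)CC[C@@H:2]12`, C7-N6 is drawn as a double bond, and N6 and S8 carry no formal charge. C7, N6, S8, C9 and C2 make up a new five-membered ring that shares C2-C9 with the cyclopentanone ring. A barrier is counted from the separated molecules; no structure was relaxed in a solvent model: each such model acts on the gas-phase geometries as they are; the level is B3LYP-D3(BJ)/def2-SVP throughout, and the kind of energy is electronic. In the gas phase this step's barrier is 4.4 kcal/mol; in a conductor-like polarizable continuum model of acetonitrile it is 7.2 kcal/mol; the shift with the change of medium is +2.8 kcal/mol. Looking at all 570 counted steps of this class, the median shift of the barrier is +2.6 kcal/mol; eight of ten lie between +1.7 kcal/mol and +4.4 kcal/mol; this step is one of the counted; it lies within that span. With a further step of the class in view, the barrier in the conductor-like model of acetonitrile is estimated as the one in the gas phase plus 2.6 kcal/mol; the margin that goes with the estimate is 1.8 kcal/mol, the span's greatest distance from the median; the margin speaks of the shift alone and leaves open whether the continuum model is right; at 1.8 kcal/mol the margin is over half of the median's 2.6 kcal/mol: the rule says which way the barrier shifts rather than how far. Carried out on this step, the rule gives 4.4 kcal/mol plus 2.6 kcal/mol, that is 7.0 kcal/mol; in the conductor-like model of acetonitrile the calculation finds 7.2 kcal/mol, so that 0.2 kcal/mol lies between the two, inside the margin; with nothing added the gap would be 2.8 kcal/mol.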